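The six-membered ring of `O=C1C=CC(=O)[CH:6]=[C:2]1Cl` holds two carbonyl groups, and its double bond C2-C6 stands between them: C2 bears the chlorine atom and is joined to one carbonyl carbon, while C6 bears a hydrogen atom and is joined to the other. The ring also holds a second carbon-carbon double bond, joining the two unlabelled ring carbons that lie between the carbonyl groups on the other side. The other reactant, `C[C:1](=[O:9])[O:8][OH:5]`, carries a methyl group on C1; C1 also bears the carbonyl oxygen O9 and the singly bonded O8, O8 is joined to O5, and O5 carries H5. Along this chain H5 is four bonds away from O9.

The change as drawn is `O=C1C=CC(=O)[CH:6]=[C:2]1Cl.C[C:1](=[O:9])[O:8][OH:5]>>O=C1C=CC(=O)[C@@H:6]2[C@@:2]1(Cl)[O:5]2.C[C:1]([OH:9])=[O:8]`. On the right-hand side O5 is bonded to both C2 and C6, so a three-membered ring of one oxygen and two carbons stands fused to the six-membered ring. C2-O5 and C6-O5 are the new bonds, and C2-C6 drops to a single bond. C2 keeps its chlorine atom and C6 its hydrogen atom, and both carbonyl groups of the ring and its other double bond stand as they were. O5 must part from its old neighbours for this: O5-O8 breaks and O5-H5 breaks. H5 stays with the fragment that O5 leaves: H5-O9 forms, on the carbonyl oxygen of the same molecule. In `C[C:1](=[O:8])[OH:9]` O9 is the hydroxyl oxygen and O8 the carbonyl oxygen: C1-O9 drops to a single bond and O8-C1 rises to a double bond. Counted from the drawings, three bonds form, two break and three others change order, all in one step with one saddle point. How high does that saddle point stand over the complex of the two reactants?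

Each number in a solvent rests on single points at the gas-phase geometries, in electronic energy at B3LYP-D3(BJ)/def2-SVP, and is set against the gas phase; the barrier is counted from the complex of the two partners; up to 0.5 kcal/mol counts as about the same. The calculation finds a barrier of 28.6 kcal/mol in the gas phase for this step. In the conductor-like model acetonitrile lowers the barrier by 1.8 kcal/mol and toluene lowers it by 0.9 kcal/mol. In SMD acetonitrile lowers the barrier by 1.6 kcal/mol and toluene lowers it by 0.9 kcal/mol. Which of the two continuum models is used, the conductor-like one or SMD, moves the barrier by no more than 0.5 kcal/mol for either solvent. The charges are IAO charges. The named atoms are C2 and C6 of the ring and C1, O5, O8, O9 and H5 of the other reactant; at them C2-O5, C6-O5 and H5-O9 form, O5-H5 and O5-O8 break, and O8-C1, C2-C6 and C1-O9 change order. At the transition state the named atoms bear about as much charge, signs aside, as at the reactant end of the path. Take 100 steps computed alike whose named atoms bear about as much charge, signs aside, at the transition state: acetonitrile in the conductor-like model lowers the barrier in 46 of them, leaves it about the same in 36 and raises it in 18; this step is among the 46 with the lower barrier; in SMD acetonitrile lowers this step's barrier.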